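`C/[CH:9]=[N+:5](/C)[O-:8].C1CC[C:4](=[S:6])CC1`

Which bonds among C9-S6, O8-C4, C9-N5 and S6-C4 have to be made, and which have to give way, in `C/[CH:9]=[N+:5](/C)[O-:8].C1CC[C:4](=[S:6])CC1>>C[C@H:9]1[N:5](C)[O:8][C:4]2(CCCCC2)[S:6]1`?

As drawn, from left to right, this step is a 1,3-dipolar cycloaddition of a nitrone to a thiocarbonyl group.

C9-S6 forms, and O8-C4 forms. C9-N5 drops to a single bond, and S6-C4 drops to a single bond.

What stands at these atoms in the reactants? The nitrone is `C/[CH:9]=[N+:5](/C)[O-:8]`. C9 carries a methyl group and one hydrogen, and a double bond joins it to N5. N5 bears the positive charge, a second methyl group and O8, and O8 bears the negative charge.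

The thiocarbonyl compound is `[S:6]=[C:4]1CCCCC1`, a ring of six carbons with a sulfur double-bonded to one of them. That ring carbon is C4, the sulfur is S6, and two methylene groups flank C4.

What does the product look like? It is `C[C@H:9]1[N:5](C)[O:8][C:4]2(CCCCC2)[S:6]1`. Its new ring has five members: two carbons, one nitrogen, one oxygen and one sulfur. C4 is the spiro atom shared by the two rings, and it carries both O8 and S6. N5 is neutral, and O8 carries no charge. C9 bears S6, N5, a methyl group and a hydrogen, and it is a stereocentre, drawn with one configuration.

One set of geometries, optimised at B3LYP-D3(BJ)/def2-SVP, serves both levels; the comparison is of electronic energies in the gas phase; reaction energies are differences between the separate, relaxed molecules of the two sides.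

From B3LYP/def2-SVP to B3LYP-D3(BJ)/def2-SVP this step's reaction energy goes from -17.8 kcal/mol to -27.6 kcal/mol: the reaction energy shifts by -9.8 kcal/mol.

Within the class, over 40 counted steps, the median shift is -7.9 kcal/mol, with eight of ten between -9.8 kcal/mol and -6.5 kcal/mol; this step is among those counted and lies at the lower end of that span.

Given a further step of the class, the estimate of the reaction energy at B3LYP-D3(BJ)/def2-SVP is the value at B3LYP/def2-SVP less 7.9 kcal/mol, usually to within 1.9 kcal/mol, as far as that span reaches from the median; the margin tells how well the one level can stand in for the other in this class, not how accurate either is.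

On this step: -17.8 kcal/mol less 7.9 kcal/mol gives -25.7 kcal/mol; at B3LYP-D3(BJ)/def2-SVP the calculation gives -27.6 kcal/mol; the difference, 1.9 kcal/mol, is inside the margin.

How often such an estimate holds was counted on some computed cases of the class; for further cases it may hold less often.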